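The groups next to rhodium open the reading of this step: `[RhH2+:8]<-1<-2(<-[OH:3]C)(<-[P:1](C)(CC[P:6]1(C)C)C)<-[CH2:4]=[CH:7]2CONC(=[O:5])CN1C(S/C(=C\CCCC)C1=O)=O>>[RhH+:8]<-1([C@H:7](CONC(CN2C(=O)S/C(=C\CCCC)C2=O)=[O:5])[CH3:4])(<-[P:1](C)(CC[P:6]1(C)C)C)<-[OH:3]C` An arrow in the drawing shows a ligand atom that lends electrons to the metal, and neighbouring carbons with arrows are held side-on as one unit. In the starting complex Rh8 holds bis(dimethylphosphino)ethane and methanol, beside two hydrides and the bound alkene C7-C4. C7 bears a side chain that runs through an oxygen bonded to nitrogen to the carbonyl oxygen O5 and on to a five-membered ring holding sulfur. The system holds a single positive charge overall, and the counterion was left out. The step is a hydride shift from a cationic rhodium dihydride to the end carbon of a bound alkene. C4-H8 forms while Rh8-H8 and Rh8-C4 turn into an agostic contact. Both geometries and energies rest on a neural network potential, OrbMol v2.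

The forecaster, given a note on the starting form, the drawing and the kind of step and no number, read the metal as a trivalent rhodium cation whose hydrides, chelating diphosphine and weakly held methanol left the bound alkene open to attack by hydride. H8 already lay near C4 and in line with the alkene, so it judged that little reorganisation was needed and that the shift to the terminal carbon would come easily, leaving the metal on C7 in a branched alkyl beside a new methyl group. The methyl groups on phosphorus added little crowding, and a hydride opposite a phosphorus donor seemed especially labile, which argued for a low barrier. It pictured a compact three-centre saddle, reached early, with H8 still firmly held by the metal and the metal-hydrogen bond stretched only a little. Trading the alkene hold and a metal-hydride bond for a strong carbon-hydrogen bond and a metal-carbon bond looked downhill. Against that, the product opened a coordination site that an agostic contact or a folding ether or carbonyl oxygen repaid only in part, and the forecaster settled on a moderate release of energy.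

OrbMol v2 imitates ωB97M-V/def2-TZVPD, and a small network taught at that level on like steps corrected the electronic energies. Electronic energies include no zero-point energy, while a hydrogen moves in this step. Energies are gas-phase electronic energy, counted from the starting minimum. The path makes a climb of 4.3 kcal/mol to the saddle point. One starting conformer lies behind the barrier. On the barrier the forecaster said 6.0 kcal/mol, which is 1.7 kcal/mol too high. The step ends 1.1 kcal/mol below its start, leaving a return barrier of 5.4 kcal/mol. The guess for the end minus the start, -12.0 kcal/mol, lay 10.9 kcal/mol too low.

Rh8-H8 moves from 1.57 Å through 1.62 Å in the transition structure to 1.85 Å. For Rh8-H8 in the transition structure the forecast came to 1.68 Å, 0.06 Å too long. No length is given for C4-H8 at the transition state, where the method is less sure. The new bond then stands complete: C4-H8 is 1.18 Å in the second minimum. On the carbon side, in the first minimum Rh8-C4 is 2.26 Å, at the transition state 2.24 Å, in the second minimum 2.33 Å, and Rh8-C7 moves from 2.15 Å in the transition structure to 2.07 Å in the second minimum. C7-C4 stands at 1.42 Å in the transition structure, against 1.38 Å in the first minimum and 1.50 Å in the second minimum. At the transition state the angle Rh8-H8-C4 comes to about 90°; it is 71° in the first minimum and 98° in the second minimum. The chelate answers at both donors: Rh8-P1 goes from 2.38 Å in the first minimum to 2.32 Å at the transition state and to 2.23 Å in the second minimum, while Rh8-P6 is 2.26 Å in the first minimum, 2.30 Å in the transition structure and 2.35 Å in the second minimum. Away from the metal, the contact H3···O5 stays at 1.7 Å throughout. At the end H8 and C4 are held by Rh8 in an agostic contact that is not drawn. The alkene starts lined up with the bond from Rh8 to H8, so no turn is in the barrier. Forms with the ligands rearranged were not computed. The other steps of the cycle were not computed.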